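In `C[C:1](=[CH2:3])[CH-:2][N+:6]#[C:9]C1OCCO1>>C[C:1]1=[CH:2][N:6]=[C:9](C2OCCO2)[CH2:3]1` one bond has to be made, C9-C3, and none has to be broken outright; the remaining changes are shifts of bond multiplicity along the chain that closes. The reactant is an open chain of five atoms, C3, C1, C2, N6 and C9, with a positive formal charge on N6 and a negative formal charge on C2. C3 is the methylene end of a carbon-carbon double bond to C1. C1 carries a methyl group and is singly bonded to C2, which bears one hydrogen and is joined to N6. N6 is triply bonded to C9. C9, the other end of the chain, carries a dioxolane ring, attached through the carbon between its two oxygen atoms. As C9-C3 forms, the two chain ends join, C1-C3 drops to a single bond, C2-C1 rises to a double bond, and C9-N6 drops from a triple to a double bond. The formal charges on C2 and N6 are gone in the neutral product. Its new ring has five atoms, one of them nitrogen, and C3 is now a ring methylene group. The numbers of 53 reactions of our own computing, each, as drawn, a 1,5-electrocyclisation of a C-vinyl nitrile ylide, stand together on a card (a summary in numbers, counted over reactions of one class) of this reaction's class; without exception they start from a nitrile ylide with a prop-1-en-2-yl group on the carbanion carbon and a carbon group on the nitrile carbon, a C-vinyl nitrile ylide with methyl on the nitrile carbon and a group on the inner carbon of the vinyl group or a C-vinyl nitrile ylide with a para-substituted phenyl ring on the nitrile carbon. Electronic energies throughout, at ωB97M-V/def2-TZVP//B3LYP-D3(BJ)/def2-SVP in the gas phase; barriers are measured from the minimum at the reactant end of the path. Half of the card's barriers lie under 9.9 kcal/mol, half over it; the middle eight tenths reach from 9.1 kcal/mol to 10.8 kcal/mol. For a member left out, the estimate by the others' median lies 0.6 kcal/mol from its calculated barrier on the mean; it comes within two kcal/mol for 100% of the members. Left out in its turn, this reaction is given 9.9 kcal/mol. 10.2 kcal/mol is the barrier from this reaction's own calculation. Held against the range that eight in ten of the card's barriers fill, this barrier lies inside it. By 0.3 kcal/mol the estimate is too low: a miss smaller than the card's mean error, 0.6 kcal/mol. At the saddle point, the card has C9-C3 between 2.43 Å and 2.46 Å in eight of ten reactions and estimates 2.45 Å; calculated: 2.46 Å.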